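`F/[CH:9]=[CH:7]/[CH:3]=[CH2:1].O=C1C=CC(=O)[CH:8]=[C:6]1Br`

On seeing the two structures, the forecaster thought of a four-carbon chain closing a ring onto one double bond of the other molecule. The chain runs C9, C7, C3, C1, with fluorine on C9 and an unsubstituted methylene end at C1. The double bond that takes part is C6-C8, with bromine on C6 and a hydrogen on C8. As drawn, C1-C6 forms and C9-C8 forms, and the inner bond C3-C7 rises to a double bond, while C1-C3, C7-C9 and C6-C8 drop to single bonds.

Which of the two new bonds would be the longer one at the saddle point? The forecaster reasoned that fluorine should make C1 the nucleophilic end of the chain. It reasoned that bromine should leave C8 the electrophilic and accessible carbon of the double bond. The forecaster judged that these two influences would pull in opposite directions. It expected the burden of substituents at C6 to decide the geometry, so that C1-C6 would be the longer contact and C9-C8 the tighter one.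

How high would the barrier be? The forecaster argued that a ring closure of this kind should go easily. It expected bromine to add some cost and fluorine to give no real help.

Where on the way would the saddle point lie? The forecaster pictured both new bonds as still long and the ring as still open, and it guessed an early transition state.

Now to the calculation, and to names for the two molecules: partner A is `[CH2:1]=[CH:3]/[CH:7]=[CH:9]/F`, which bears C1, C3, C7 and C9, and partner B is `O=C1C=CC(=O)[C:6](Br)=[CH:8]1`, which bears C6 and C8. The whole change, with labels, is `F/[CH:9]=[CH:7]/[CH:3]=[CH2:1].O=C1C=CC(=O)[CH:8]=[C:6]1Br>>O=C1C=CC(=O)[C@H:8]2[C@@H:9](F)[CH:7]=[CH:3][CH2:1][C@@:6]12Br`. In the optimised saddle point the reacting atoms form a ring of six atoms, and the arrangement is endo.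

What is the distance at the brominated carbon? The optimised structure has C1-C6 at 2.26 Å at the transition state. On this distance, the forecast of 2.42 Å for C1-C6 was 0.16 Å too long.

What is the distance at the fluorinated carbon? The same structure shows C9-C8 at 2.16 Å. The forecast of 2.18 Å for C9-C8 was 0.02 Å too long, which counts as a hit. Side by side, C9-C8 at the transition state, 2.16 Å, is shorter than C1-C6, 2.26 Å. When the ring is closed, the path ends with C1-C6 at 1.52 Å at the product end of the path and C9-C8 at 1.54 Å.

How much bonding do these distances carry? A word on terms is needed: by bond order is meant the Wiberg bond order in the IAO basis, by charge the IAO charge, at B3LYP-D3(BJ)/def2-SVP. At the saddle point the calculation finds a bond order of 0.34 for C1-C6 at the transition state and a bond order of 0.37 for C9-C8. Within the chain it finds a bond order of 1.47 for C1-C3, a bond order of 1.42 for C3-C7 and a bond order of 1.38 for C7-C9. The double bond of partner B stands with a bond order of 1.38 for C6-C8.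

How far along is the change as a whole? Counted as progress, on average the two forming bonds stand at 36% of their change in bond order. As for the course of the path, along the path the bonds change in one stage. On the place of the saddle point, the blind forecast that the transition state would be early holds: the saddle point is early.

What does it cost to reach this geometry? For the energies a convention comes in: unless something else is named, an energy here is an electronic energy with zero-point energy at ωB97X-D/def2-TZVP on geometries from B3LYP-D3(BJ)/def2-SVP in the gas phase, and a barrier is counted from the separated molecules. Splitting the climb into its parts, the 22.3 kcal/mol of electronic energy to distort partner A, the 12.2 kcal/mol of electronic energy to distort partner B and the electronic interaction energy of -25.9 kcal/mol between them add up to the barrier of 8.6 kcal/mol in electronic energy above the separated molecules at B3LYP-D3(BJ)/def2-SVP in the gas phase.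

How high is the barrier with zero-point energy? The answer depends on the method: the barrier in electronic energy with zero-point energy above the separated molecules in the gas phase, always with the saddle point and the minima on both sides as optimised at B3LYP-D3(BJ)/def2-SVP, comes to 10.2 kcal/mol at B3LYP-D3(BJ)/def2-SVP, 23.1 kcal/mol at B3LYP/6-31G(d), 14.9 kcal/mol at B3LYP-D3(BJ)/def2-TZVP, 14.7 kcal/mol at ωB97X-D/def2-SVP and 19.4 kcal/mol at ωB97X-D/def2-TZVP. Against the last of these values, the blind forecast of 16.0 kcal/mol for the barrier in electronic energy with zero-point energy above the separated molecules at ωB97X-D/def2-TZVP//B3LYP-D3(BJ)/def2-SVP in the gas phase was 3.4 kcal/mol too low.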